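`COc1cccc([C@:2]2(C)[CH2:1][CH:4]=[N:5]2)c1>>COc1cccc(/[C:2](C)=[N:5]/[CH:4]=[CH2:1])c1`

`CC(=O)O[C@:2]1(C)[CH2:1][CH:4]=[N:5]1>>CC(=O)O/[C:2](C)=[N:5]/[CH:4]=[CH2:1]`

The two reactions shown share their class: either one, taken from left to right as drawn, is a four-electron ring opening of a 1-azetine.

Same in both: the core and its labels. On the left-hand side of each member stands a four-membered ring, C1, C2, N5 and C4, with a double bond between C4 and N5 and a methyl group on C2. On the right-hand side the ring is gone, and an open chain runs from C1 through C4 and N5 to C2, with the methyl group still on C2. Bond changes, told once for both: C1-C2 breaks, and that is the one bond lost. C1-C4 rises to a double bond, N5-C2 rises to a double bond, and C4-N5 drops to a single bond. The one thing changed between the members is the other group on C2. In the 3-methoxyphenyl member it is a benzene ring joined to C2 through a ring carbon, with the methoxy group meta to that link, so the methoxy group lies further off. In the acetoxy member it is an acetoxy group joined to C2 through its ester oxygen, with the carbonyl one atom beyond that oxygen. On both sides of both members the group stands directly on C2, an atom whose bonds change.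

The level B3LYP-D3(BJ)/def2-SVP and the gas phase are common to the four reaction energies; a reaction energy is, for both members, the difference between the reactant and the product, each at its lowest located minimum, left-hand side subtracted from right-hand side; lower means more negative or less positive, and a lower member is named only where the two differ by more than 1.0 kcal/mol; neither kind of energy has structures of its own: structures and harmonic frequencies are those of B3LYP-D3(BJ)/def2-SVP; each free energy is that of ideal gases at 1 atm and 298.15 K. The 3-methoxyphenyl member's reaction energy in electronic energy amounts to -12.5 kcal/mol, the acetoxy member's to -10.4 kcal/mol; the 3-methoxyphenyl member's reaction energy is the lower of the two, by 2.1 kcal/mol. In free energy the reaction energy of the 3-methoxyphenyl member is -14.2 kcal/mol and that of the acetoxy member -13.3 kcal/mol; the two differ by 0.9 kcal/mol: too close to call. Subtracting the 3-methoxyphenyl member's reaction energy from the acetoxy member's gives the energy of a formal exchange: the acetoxy member's reaction forwards, the 3-methoxyphenyl member's backwards. From electronic energy to free energy, -1.7 kcal/mol is the shift of the 3-methoxyphenyl member's reaction energy and -2.9 kcal/mol that of the acetoxy member's; that takes the difference from +2.1 kcal/mol to +0.9 kcal/mol: a change of 1.2 kcal/mol. For this class the count runs over 313 pairs, which draw on 264 reactions: signs aside, the median is 1.5 kcal/mol for a reaction energy's shift and 0.4 kcal/mol for a difference's change, and 1.0 kcal/mol bounds the change in eight pairs out of ten; 232 pairs can be ranked in electronic energy, and in free energy the ranking is unchanged in 198, reversed in none and lost, as too close, in 34; this pair was itself counted. If the pair is a new one of this class, the difference in electronic energy serves as the estimate in free energy, to within 1.0 kcal/mol eight times out of ten; of the 232 ranked pairs the ranking survives in 198; single reaction energies are shifted at least twice as much, 1.5 kcal/mol against 0.4 kcal/mol in the median; whether the harmonic treatment is right in itself, these counts do not say. The rule, applied to this pair, misses by 1.2 kcal/mol, outside the 1.0 kcal/mol allowed; in electronic energy the lower reaction energy belongs to the 3-methoxyphenyl member; in free energy the call is too close.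

How often such an estimate holds was counted on some computed cases of the class; for further cases it may hold less often.

B3LYP-D3(BJ)/def2-SVP puts the electronic reaction energies too low: on the same geometries ωB97M-V/def2-TZVP gives -5.4 kcal/mol for the 3-methoxyphenyl member and -4.7 kcal/mol for the acetoxy member. By those values the two reaction energies are too close to rank.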